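Note to self on this one: the forecaster saw the structures, the bonds that change, the level, the medium and what was asked, and it saw no number of the calculation. The step as drawn: `C/[N:5]=[N+:6](\C)[N-:9]C(=O)C(F)(F)F.C[C:2](CC#N)=[CH2:8]>>C[N:5]1[N:6](C)[N:9](C(=O)C(F)(F)F)[C@@:2](C)(CC#N)[CH2:8]1`. As drawn, from left to right, this step is a 1,3-dipolar cycloaddition of an azimine to an alkene. Partner A is `C/[N:5]=[N+:6](\C)[N-:9]C(=O)C(F)(F)F`, which bears N5, N6 and N9, and partner B is `[CH2:8]=[C:2](C)CC#N`, which bears C2 and C8.

Reading partner A along its chain of three nitrogens: N5 bears a methyl group, N6 in the middle bears a methyl group and a formal positive charge, and N9 bears a formal negative charge and the trifluoroacetyl group. In partner B, C8 is a methylene end, and C2 carries a methyl group and a cyanomethyl group. Two bonds form, N5-C8 and N9-C2, and these close the ring of the product.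

The forecaster judged partner B to be an essentially unactivated alkene. It reasoned that the trifluoroacetyl group on N9 would pull electron density away from that end and leave it the less nucleophilic terminus. The forecaster thought azimines reasonably reactive dipoles. From these points it guessed a value for the barrier above the complex of the two partners. The forecaster reasoned that C2 would be harder to approach since it carried two substituents. The forecaster judged N5 the smaller and more electron-rich terminus and C8 an unhindered methylene. So N5-C8 should be clearly the shorter new bond at the transition state, and N9-C2 should stay long. The forecaster pictured bond formation roughly midway between reactants and product, and it thought the transition state central.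

Now the calculation. The transition state it locates has a single imaginary frequency of 326i cm-1, and the path has a single stage.

At the methylene end, the optimised structure has N5-C8 measuring 2.10 Å at the transition state. The forecast of 2.15 Å for N5-C8 came out 0.05 Å too long, which counts as a hit.

At the other end of the dipole, the same structure has N9-C2 measuring 2.14 Å. The forecast of 2.40 Å for N9-C2 came out 0.26 Å too long.

For scale, the ring in the calculation ends up with N5-C8 measuring 1.46 Å at the product end of the path and N9-C2 measuring 1.49 Å.

For the state of the bonds, charges are IAO charges and bond orders are Wiberg bond orders in the IAO basis, at B3LYP-D3(BJ)/def2-SVP. The new contacts show a bond order of 0.42 for N5-C8 at the transition state and a bond order of 0.31 for N9-C2. Inside the two partners, the optimised structure has a bond order of 1.33 for N5-N6 and a bond order of 1.45 for C8-C2.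

How far have the new bonds come? N5-C8 has made 42% of its change in bond order, and N9-C2 has made 34% of its change in bond order. The two forming bonds have made 38% of their change in bond order on average, with a synchronicity of 0.90 at the transition state. The blind forecast that the transition state would be central does not hold: this is an early transition state.

Next, the flow of charge between the partners: partner B has given up 0.10 e of charge at the transition state, and partner A has taken up 0.10 e of charge at the transition state. On the frontier orbitals, the gap from the HOMO of partner B to the LUMO of partner A at B3LYP-D3(BJ)/def2-SVP, 4.8 eV, is smaller than the gap from the HOMO of partner A to the LUMO of partner B at B3LYP-D3(BJ)/def2-SVP, 7.0 eV.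

Turning to energy, what follows is electronic energy at ωB97M-V/def2-TZVP on geometries from B3LYP-D3(BJ)/def2-SVP in the gas phase wherever nothing else is named, with each barrier counted from the complex of the two partners. Reshaping partner A takes 16.6 kcal/mol of electronic energy to distort partner A into its transition-state shape at B3LYP-D3(BJ)/def2-SVP in the gas phase. Partner B needs 10.9 kcal/mol of electronic energy to distort partner B into its transition-state shape at B3LYP-D3(BJ)/def2-SVP in the gas phase. Against these stands an electronic interaction energy of -24.0 kcal/mol between the two distorted partners at the transition state at B3LYP-D3(BJ)/def2-SVP in the gas phase. The 16.6 kcal/mol of electronic energy to distort partner A, the 10.9 kcal/mol of electronic energy to distort partner B and the electronic interaction energy of -24.0 kcal/mol between them add up to the barrier of 3.5 kcal/mol in electronic energy above the separated molecules at B3LYP-D3(BJ)/def2-SVP in the gas phase.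

The closing of the ring comes with a reaction energy in electronic energy between the minima at the two ends of the path at ωB97M-V/def2-TZVP//B3LYP-D3(BJ)/def2-SVP in the gas phase that comes to -38.9 kcal/mol.

That leaves the climb itself, where the calculation has a barrier in electronic energy above the complex of the two partners at ωB97M-V/def2-TZVP//B3LYP-D3(BJ)/def2-SVP in the gas phase that comes to 17.5 kcal/mol. The blind forecast of 22.0 kcal/mol for the barrier in electronic energy above the complex of the two partners at ωB97M-V/def2-TZVP//B3LYP-D3(BJ)/def2-SVP in the gas phase came out 4.5 kcal/mol too high.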